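Which bonds have to be made and broken in `C[S:7]C.O=[N+]([O-])c1cccc([C:8](=[O:1])[O:9][OH:2])c1>>C[S:7](C)=[O:2].O=[N+]([O-])c1cccc([C:8]([OH:1])=[O:9])c1`? S7-O2 forms and H2-O1 forms, while O2-H2 breaks and O2-O9 breaks. Read off the two sides, O2 leaves the peracid group and ends on the sulfur of `CSC`, and H2 ends on O1. C8-O1 drops to a single bond and O9-C8 rises to a double bond. The nitro group and the ring are drawn alike on both sides, and the two methyl groups stay on sulfur. The step drawn here, read from left to right, is an oxidation of a sulfide or thiophene at sulfur by a peracid.

The drawing names the atoms and says nothing about energy. What has to be known, then? A sceptic asks where the geometries come from. The saddle point and the minima on both sides were optimised at B3LYP-D3(BJ)/def2-SVP in gas phase; B3LYP/6-31G(d) and M06-2X/6-31G(d) enter as single points on those geometries. How high is the barrier at each of these levels? How far apart do the numbers stand? How far apart do the reaction energies stand? What happens to the count when it begins at the complex of the two partners? Each of these stays open until a number answers it.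

One convention is needed ahead of any number: energies are given in electronic energy at B3LYP-D3(BJ)/def2-SVP in the gas phase, unless something else is named, and a barrier is counted from the separated molecules.

Take the shifts one level at a time, beginning with the level whose name opens like that of the geometry's own. Set against B3LYP-D3(BJ)/def2-SVP, B3LYP/6-31G(d)//B3LYP-D3(BJ)/def2-SVP raises the barrier, counted from the separated molecules, by 3.4 kcal/mol, both in electronic energy in the gas phase. The remaining level is next. Set against B3LYP-D3(BJ)/def2-SVP, M06-2X/6-31G(d)//B3LYP-D3(BJ)/def2-SVP raises the barrier, counted from the separated molecules, by 12.8 kcal/mol, both in electronic energy in the gas phase.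

With the shifts in hand, what are the barriers themselves? The barrier in electronic energy above the separated molecules in the gas phase, always with the saddle point and the minima on both sides as optimised at B3LYP-D3(BJ)/def2-SVP, comes to 1.3 kcal/mol at B3LYP-D3(BJ)/def2-SVP, 4.7 kcal/mol at B3LYP/6-31G(d) and 14.0 kcal/mol at M06-2X/6-31G(d).

Now the two ends of the step, with each molecule separate and relaxed. The calculation has a -31.6 kcal/mol reaction energy in electronic energy between the separate, relaxed molecules of the two sides at B3LYP-D3(BJ)/def2-SVP in the gas phase. Next stands a -31.2 kcal/mol reaction energy in electronic energy between the separate, relaxed molecules of the two sides at B3LYP/6-31G(d)//B3LYP-D3(BJ)/def2-SVP in the gas phase. The third entry is a -31.7 kcal/mol reaction energy in electronic energy between the separate, relaxed molecules of the two sides at M06-2X/6-31G(d)//B3LYP-D3(BJ)/def2-SVP in the gas phase.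

One question remains, and it concerns the starting point of the count. The step has a barrier in electronic energy above the complex of the two partners at B3LYP-D3(BJ)/def2-SVP in the gas phase that comes to 11.0 kcal/mol. How does that stand beside the count from the separated molecules? Counted from the complex of the two partners the barrier in electronic energy at B3LYP-D3(BJ)/def2-SVP in the gas phase is 9.7 kcal/mol higher than counted from the separated molecules. Keep basis-set superposition in mind: with a double-zeta basis, partners that sit close use each other's basis functions, so the complex and the saddle point both come out a few kcal/mol too low relative to the separated molecules. Outside that comparison, for steps of this kind the more reliable ωB97M-V/def2-TZVP puts the reaction energy about 13 kcal/mol lower than M06-2X/6-31G(d) does, which would make it about -45 kcal/mol for this step. M06-2X/6-31G(d) puts the barriers of this class too high, and here B3LYP-D3(BJ)/def2-SVP happens to be the better guide: in the gas phase it gives this step an electronic barrier of 1.3 kcal/mol above the separated molecules.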